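`c1cncc([C@H:8]2[N:1]=[CH:7][CH2:4]2)c1`

C4-C8 breaks, C4-C7 rises to a double bond, N1-C8 rises to a double bond, and C7-N1 drops to a single bond. That is the whole job in the step `c1cncc([C@H:8]2[N:1]=[CH:7][CH2:4]2)c1>>c1cncc(/[CH:8]=[N:1]\[CH:7]=[CH2:4])c1`, and no two atoms that were apart in the starting material end up bonded to each other.

The starting material, `[CH:7]1=[N:1][C@H:8](c2cccnc2)[CH2:4]1`, is a four-membered ring made of one nitrogen and three carbons, with one double bond inside the ring. Walking round the ring from the nitrogen, the atoms come in the order N1, C7, C4, C8, as the labelled form `c1cncc([C@H:8]2[N:1]=[CH:7][CH2:4]2)c1` shows. C7 carries one hydrogen and is the doubly bonded carbon of the ring. C4 is a methylene carbon with two hydrogens. C8 is the saturated carbon on nitrogen, and it carries one hydrogen and the one substituent of the ring, a pyridine ring. That pyridine is attached through a ring carbon, with one further ring carbon standing between the point of attachment and the pyridine nitrogen. C8 is also a stereocentre, drawn here as a single enantiomer.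

The product, `[CH2:4]=[CH:7]/[N:1]=[CH:8]\c1cccnc1`, is an open chain in which the same atoms run C8, N1, C7, C4. The nitrogen now sits inside the chain, with a double bond to C8 and a single bond to C7. C4 has become the methylene end of the chain, still with its two hydrogens, and C7 keeps its one hydrogen. The pyridine ring stays on C8, which keeps its hydrogen too and is no longer a stereocentre. None of the bonds of the pyridine ring changes, and its nitrogen stays untouched.

For this reaction's class there is a card, counted over 44 reactions that we computed ourselves; as drawn, each is a four-electron ring opening of a 1-azetine, and each has a path that joins its two ends; all of them are computed here along the path that forms the new carbon-nitrogen double bond in the (Z) form, and start from a 1-azetine with a group at position 4, the saturated carbon on nitrogen. Energies are electronic energies at ωB97M-V/def2-TZVP//B3LYP-D3(BJ)/def2-SVP in the gas phase; a barrier counts from the minimum at the reactant end of the path. The card's barriers have a median of 39.2 kcal/mol; eight of ten lie between 35.7 kcal/mol and 42.9 kcal/mol. How far such an estimate carries, the members show: left out in turn and given the median of the others, they are missed by 1.9 kcal/mol on the mean; for 68% of them the estimate lies within two kcal/mol. Left out in its turn, this reaction is given 39.2 kcal/mol. Computed for this reaction itself, the barrier is 39.1 kcal/mol. Against the card's middle eight tenths this barrier lies inside the span. The estimate is 0.1 kcal/mol too high; this miss is smaller than the card's mean error, 1.9 kcal/mol. At the saddle point, for C4-C8 the card's middle eight tenths run from 2.13 Å to 2.17 Å, the card's estimate is 2.16 Å, the calculated length 2.16 Å. Judged by how far the bond changes have come, the transition state is central.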